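Let us start with what stands on the board. The reactant is `CC(=O)NN=C(C)C`, with labels `C[C:3](N[N:1]=[C:5](C)C)=[O:9]`. C3 is a carbonyl carbon: it bears a methyl group, the double bond to O9, and an amino nitrogen that still has its hydrogen. That amino nitrogen is joined to N1, and N1 is doubly bonded to C5, which bears two methyl groups. The product is `C[C:5]1(C)[O:9][C:3]2(C)N[N:1]12`. Two bonds are new: C3-N1 forms and C5-O9 forms. In the drawing, C3-O9 drops to a single bond and C5-N1 drops to a single bond. The atoms C3, N1, C5 and O9 make a ring of four, and the bond C3-N1 also closes a ring of three with the amino nitrogen, so the product has two small rings that share one edge.

What would one expect from the drawing alone? The forecaster reasoned that two double bonds would be traded for single bonds in two very small rings. It reasoned that the product should therefore stand high above the reactant, and it expected a late transition state with a very large barrier. The forecaster argued that N1 carries a lone pair and sits only two atoms from C3, so that this closure should come easily. The forecaster thought that O9 would then have to reach across to C5, which its two methyl groups should make a poorer target. It therefore expected a single transition state but a path in two stages, with C3-N1 changing before C5-O9.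

Now we walk the path from the reactant end. Two conventions come before any number. On energies: unless something else is named, an energy here is an electronic energy at B3LYP-D3(BJ)/def2-SVP in the gas phase, and a barrier is counted from the minimum at the reactant end of the path. On how bonds are counted: the bond orders are of Wiberg's kind, in the IAO basis.

We look at the two contacts that have to close, and at what the molecule has paid by then. In the calculation, 27% into the stretch of the path in which the bonds change, the electronic energy at B3LYP-D3(BJ)/def2-SVP in the gas phase stands at 59.3 kcal/mol above the minimum at the reactant end of the path; C3-N1 is 1.87 Å long (bond order 0.19), C5-O9 is 2.48 Å long (0.06).

Where does the top of the path lie? The calculation places it so: the transition state lies at 66% of the stretch of the path in which the bonds change. At that top, at the transition state, C3-N1 is further along than C5-O9. On the position of the saddle point, the blind forecast that the transition state would be late does not hold: judged by how far the bond changes have come, the transition state is central.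

How high is that top? The calculation gives an 82.3 kcal/mol barrier in electronic energy above the minimum at the reactant end of the path at B3LYP-D3(BJ)/def2-SVP in the gas phase. Right beside it, on the same geometry, stands a 75.7 kcal/mol barrier in electronic energy above the minimum at the reactant end of the path at ωB97M-V/def2-TZVP//B3LYP-D3(BJ)/def2-SVP in the gas phase. On the height, the blind forecast of 65.0 kcal/mol for the barrier in electronic energy above the minimum at the reactant end of the path at B3LYP-D3(BJ)/def2-SVP in the gas phase came out 17.3 kcal/mol too low.

Next we go over to the product side and look at the same two contacts again, now inside the four-membered ring. In the calculation, 98% into the stretch of the path in which the bonds change, the electronic energy at B3LYP-D3(BJ)/def2-SVP in the gas phase stands at 63.6 kcal/mol above the minimum at the reactant end of the path; C3-N1 is 1.47 Å long (bond order 0.90), C5-O9 is 1.64 Å long (0.81).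

What remains is how the two closures are spread over the path. For the one, C3-N1 reaches half of its change at 53% of the stretch of the path in which the bonds change. For the other, C5-O9 reaches half of its change at 72% of that stretch. On the sequence, the blind forecast that C3-N1 would change before C5-O9 along the path has the numbers leaning its way: they put C3-N1 ahead, though not by enough on every measure for a firm call. On the number of stages, the forecast that the path would run in two stages does not hold: the path has a single stage.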